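Read the drawing for what sits where: `C[C:7]1=[C:6](C2CCC2)[CH2:5][C:3](=O)[O:9][CH2:8]1>>C[C:7]([C:6](C1CCC1)=[CH2:5])=[CH2:8].O=[C:3]=[O:9]`. The left side is a six-membered lactone. The ring oxygen is O9 and the carbonyl carbon is C3, and these two make up the ester link. C3 is also bonded to the ring methylene C5, and O9 is also bonded to the ring methylene C8. Between those two methylene carbons lie C6 and C7, joined by the ring's carbon-carbon double bond. C7 bears a methyl group and C6 bears a cyclobutyl group, so neither of them carries a hydrogen. On the right side stand the diene `C=C(C)C(=C)C1CCC1` and carbon dioxide, `O=C=O`.

Setting the two sides next to each other, C5-C3 and C8-O9 break. C5-C6 and C7-C8 each rise to a double bond, O9-C3 rises to a double bond, and C6-C7 drops to a single bond. The methyl and cyclobutyl groups stay on C7 and C6, which become the inner carbons of the diene, and the methylene carbons C5 and C8 become its two ends.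

As drawn, from left to right, this step is a retro-hetero-Diels-Alder loss of carbon dioxide from a 3,6-dihydro-2-pyranone to a diene.

A chemist can get this far by reading the drawing. What one would expect from it comes from a forecaster who worked from the structures alone. The forecaster reasoned that the ring would open through a single cyclic transition state with no intermediate. It expected one continuous stage from lactone to diene. The two breaking bonds should differ, in the forecaster's view. The forecaster argued that C8-O9 would stretch readily as an allylic carbon-oxygen bond, with charge moving toward the carbonyl. It expected C8 to take on allyl-cation character. C5-C3 should be stiffer and less polarizable as a carbon-carbon bond to a carbonyl carbon. The forecaster concluded that C5-C3 would lag behind C8-O9. The forecaster reasoned that stretching two sigma bonds at once would cost energy. It expected the alkyl groups on C6 and C7 to give some help and no strong acceleration. It also reasoned that a step close to thermoneutral should put the transition state near the middle of the path.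

Now to the path itself, and to the conventions behind its numbers. For the energies, unless something else is named, an energy here is an electronic energy at B3LYP-D3(BJ)/def2-SVP in the gas phase, and a barrier is counted from the minimum at the reactant end of the path. For the bonds, charges are IAO charges and bond orders are Wiberg bond orders in the IAO basis.

The pair to follow all along the path is the two ring bonds that must break, C5-C3 and C8-O9. 23% into the stretch of the path in which the bonds change, the electronic energy at B3LYP-D3(BJ)/def2-SVP in the gas phase stands at 27.7 kcal/mol above the minimum at the reactant end of the path; C5-C3 is 1.56 Å long (bond order 0.90), C8-O9 is 1.88 Å long (0.66).

Where along this stretch is the top of the climb? The transition state lies at 52% of the stretch of the path in which the bonds change. On its position, the blind forecast that the transition state would be central holds: judged by how far the bond changes have come, the transition state is central.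

How high is that top? The path shows a barrier in electronic energy above the minimum at the reactant end of the path at B3LYP-D3(BJ)/def2-SVP in the gas phase that comes to 38.1 kcal/mol. Beside it stands a barrier in electronic energy above the minimum at the reactant end of the path at ωB97M-V/def2-TZVP//B3LYP-D3(BJ)/def2-SVP in the gas phase that comes to 43.7 kcal/mol. The blind forecast of 36.0 kcal/mol for the barrier in electronic energy above the minimum at the reactant end of the path at B3LYP-D3(BJ)/def2-SVP in the gas phase was 2.1 kcal/mol too low.

With the top located, the next thing to settle is the pair of ring bonds. Do they change together or one after the other? C8-O9 is half changed at 38% of the stretch of the path in which the bonds change, and C5-C3 is half changed at 64% of that stretch. At the transition state, C5-C3 is less advanced than C8-O9. The blind forecast that C8-O9 would change before C5-C3 along the path holds: along the path C8-O9 changes before C5-C3. Turning to the shape of the path, the forecast that the path would run in one stage holds: the path has a single stage.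

A final look at the same two ring bonds belongs at the close of the stretch. 100% into the stretch of the path in which the bonds change, the electronic energy at B3LYP-D3(BJ)/def2-SVP in the gas phase stands at 17.6 kcal/mol above the minimum at the reactant end of the path; C5-C3 is 2.36 Å long (bond order 0.09), C8-O9 is 2.58 Å long (0.02). At 100% of that stretch the path is not yet at its end: the energy there lies 17.5 kcal/mol above the minimum at the product end of the path. The step has a reaction energy of 0.1 kcal/mol in electronic energy between the minima at the two ends of the path at B3LYP-D3(BJ)/def2-SVP in the gas phase.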